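Both reactants, `[O:7]=[C:8]1[CH:3]=[C:5](c2ccccc2)[O:4][C:2]1=[O:1]` and `[O:7]=[C:8]1[CH:3]=[C:5](C(F)F)[O:4][C:2]1=[O:1]`, are five-membered rings of O4, C2, C8, C3 and C5, with carbonyl groups on C2 and C8 and a double bond between C3 and C5. The one change is the group on C5: phenyl in the first, difluoromethyl in the second. In the same step O4-C2 and C2-C8 break, and C2 leaves with O1 as carbon monoxide. O4-C5 rises to a double bond, C3-C5 drops to a single bond, C2-O1 becomes a triple bond, and C3-C8 rises to a double bond as a ketene forms. The varied group therefore sits on an atom that neither gains nor loses a bond, while two of its bonds change order.

The forecaster reasoned that C5 would have to accept density from O4 as the ring opens. The phenyl group should share charge and would stay conjugated with C5 along the path. The difluoromethyl group was expected to pull density away from C5 and to make O4 less willing to release C2. The forecaster argued that the group stands directly on the reorganising carbon and that a neutral fragmentation should build up no large charge. The forecaster concluded that the phenyl member would have the lower barrier by a clear gap.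

What follows is electronic energy at ωB97M-V/def2-TZVP on geometries from B3LYP-D3(BJ)/def2-SVP in the gas phase wherever nothing else is named, with each barrier counted from the reactant at its lowest located minimum. On the direction of the effect, the blind forecast that the phenyl member would have the lower barrier does not hold: the barrier in electronic energy above the reactant at its lowest located minimum at ωB97M-V/def2-TZVP//B3LYP-D3(BJ)/def2-SVP in the gas phase for the difluoromethyl member, 24.6 kcal/mol, is lower than that for the phenyl member, 28.3 kcal/mol. The blind forecast of 2.5 kcal/mol for the gap by which the phenyl member would lie below the other, both barriers taken in electronic energy above the reactant at its lowest located minimum at ωB97M-V/def2-TZVP//B3LYP-D3(BJ)/def2-SVP in the gas phase, came out 6.2 kcal/mol too large. For the pair of barriers in one figure, the barrier in electronic energy above the reactant at its lowest located minimum at ωB97M-V/def2-TZVP//B3LYP-D3(BJ)/def2-SVP in the gas phase of the phenyl member lies 3.7 kcal/mol above that of the difluoromethyl member.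

Both breaking bonds end on C2, and the transition states are read there. Bond orders are Wiberg bond orders in the IAO basis, at B3LYP-D3(BJ)/def2-SVP. O4-C2 hangs on the oxygen attached to C5, and it is the bond to ask about at the start. The two members are about the same in the O4-C2 distance and the mean share of their change in bond order that the two breaking bonds have made, all at the transition state. Next comes C2-C8: C2-C8 at the transition state of the phenyl member, 2.08 Å, is longer than that bond at the transition state of the difluoromethyl member, 2.01 Å. Within each member, O4-C2 is further along than C2-C8 at the transition state of the phenyl member, and O4-C2 is further along than C2-C8 at the transition state of the difluoromethyl member. How evenly the two bonds change is the next question: the synchronicity at the transition state of the difluoromethyl member, 0.82, is smaller than that at the transition state of the phenyl member, 0.88. On the position along the path, the transition state is late in both members. The step ends in the ketene and carbon monoxide, and the reaction energy in electronic energy between the separate, relaxed molecules of the two sides at ωB97M-V/def2-TZVP//B3LYP-D3(BJ)/def2-SVP in the gas phase for the difluoromethyl member, 9.9 kcal/mol, is lower than that for the phenyl member, 14.5 kcal/mol. A second pair of barriers completes the comparison: the barrier in electronic energy above the reactant at its lowest located minimum at B3LYP-D3(BJ)/def2-SVP in the gas phase for the difluoromethyl member, 23.9 kcal/mol, is lower than that for the phenyl member, 28.5 kcal/mol.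

And the C2-C8 distance at the transition state: does it go along with the barrier?

In this pair the lower barrier in electronic energy above the reactant at its lowest located minimum at ωB97M-V/def2-TZVP//B3LYP-D3(BJ)/def2-SVP in the gas phase goes with the shorter C2-C8 distance at the transition state.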